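`c1ccc([C:2]#[N+:3][S-:1])cc1.FC(F)(F)C[C:5]#[CH:8]>>FC(F)(F)C[c:5]1[c:2](-c2ccccc2)[n:3][s:1][cH:8]1`

`c1ccc([C:2]#[N+:3][S-:1])cc1.FC(F)(F)OC[C:5]#[CH:8]>>FC(F)(F)OC[c:5]1[c:2](-c2ccccc2)[n:3][s:1][cH:8]1`

Read from left to right, both reactions drawn here are of one class: each is a 1,3-dipolar cycloaddition of a nitrile sulfide to an alkyne.

The two alkynes differ at one place: the trifluoromethyl member carries a trifluoromethyl group on its propargylic methylene carbon, and the trifluoromethoxy member carries a trifluoromethoxy group on that carbon, with an oxygen atom between the methylene carbon and the carbon bearing the three fluorine atoms. The nitrile sulfide is the same molecule in both members, benzonitrile sulfide: a phenyl ring stands on C2, C2 is triply bonded to N3, and N3 is bonded to S1, with a formal positive charge on N3 and a formal negative charge on S1. Each alkyne has a terminal carbon, C8, bearing a hydrogen atom, and an internal carbon, C5, bearing the methylene carbon. In both reactions two bonds form, C2-C5 and S1-C8, and no bond is drawn as breaking. C2-N3 and C5-C8, drawn as triple bonds in the reactants, become ring bonds in the products. The changed group stands on no reacting atom: the methylene carbon that carries it is the neighbour of C5. Each product is an isothiazole, a five-membered ring of one sulfur, one nitrogen and three carbon atoms. The ring runs through S1, N3, C2, C5 and C8; C2 keeps the phenyl ring, C8 keeps its hydrogen atom, and C5 keeps the methylene carbon with its group.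

The geometries come from the gas phase for both media; the zero of both barriers is the separated molecules; the barriers are given in electronic energy, all of them at B3LYP-D3(BJ)/def2-SVP; no lower barrier is named where the two lie within 1.0 kcal/mol. The trifluoromethyl member comes to a barrier of 7.5 kcal/mol in the gas phase, the trifluoromethoxy member to one of 6.1 kcal/mol; the trifluoromethoxy member's is the lower by 1.4 kcal/mol. In a conductor-like polarizable continuum model of toluene the calculation gives 8.7 kcal/mol for the trifluoromethyl member and 7.4 kcal/mol for the trifluoromethoxy member; between the two lies a gap of 1.3 kcal/mol, the trifluoromethoxy member being the lower. Going from the gas phase to the conductor-like model of toluene, the barrier of the trifluoromethyl member moves by +1.2 kcal/mol, that of the trifluoromethoxy member by +1.3 kcal/mol; with its sign, as the trifluoromethoxy member's barrier less the trifluoromethyl member's, the gap reads -1.4 kcal/mol and then -1.3 kcal/mol: a move of 0.1 kcal/mol. Taking the counted pairs of the class together, 383 pairs of 291 reactions, barriers move by 1.2 kcal/mol in the median, gaps by 0.1 kcal/mol, each taken without its sign; in eight of ten pairs the gap moves by 0.3 kcal/mol at most; taken over the 134 pairs whose gap is called in the gas phase: the same order in the conductor-like model of toluene in 121, the other order in none, too close to call in 13; this pair is one of those counted. When a further pair of the class is taken up, the estimate of the gap in the conductor-like model of toluene is the gap in the gas phase, to within 0.3 kcal/mol in eight cases of ten; a barrier by itself moves by 1.2 kcal/mol in the median, at least twice as far as a gap (0.1 kcal/mol); how true the continuum model is lies outside these numbers. This pair's own move of the gap, 0.1 kcal/mol, lies within the 0.3 kcal/mol that covers eight cases of ten; the order of the two holds, with the trifluoromethoxy member the lower in the gas phase as in the conductor-like model of toluene.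

How often such an estimate holds was counted on some computed cases of the class; for further cases it may hold less often.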